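What has to be known before anything can be said about this fork? Begin with what the two paths share. Both start from the same two molecules, `C[N-:9][N+:8]#[C:6]C(F)(F)F` and `CCC/[CH:3]=[CH:2]/C`. One holds the atoms N9, N8 and C6 in a row: N9 carries a methyl group and a formal negative charge, N8 a formal positive charge, and C6 the trifluoromethyl group, joined to N8 by a triple bond. The other has a carbon-carbon double bond between C3, which carries a propyl chain, and C2, which carries a methyl group. Each path joins the two ends of the row, C6 and N9, to the two ends of that double bond. The ring that closes has five atoms: C6, N8, N9, C2 and C3. In both drawn products C3-C2 drops to a single bond, and C6-N8 is drawn as a double bond. Each path makes one carbon-carbon bond and one carbon-nitrogen bond, and a count of bonds leaves the two paths level.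

The fork lies in which end goes to which. Path 2, drawn as `C[N-:9][N+:8]#[C:6]C(F)(F)F.CCC/[CH:3]=[CH:2]/C>>CCC[C@H:3]1[C:6](C(F)(F)F)=[N:8][N:9](C)[C@@H:2]1C`, forms C6-C3 and N9-C2 and gives `CCC[C@H:3]1[C:6](C(F)(F)F)=[N:8][N:9](C)[C@@H:2]1C`. There the propyl-bearing carbon is bonded to C6, and the methyl-bearing carbon to N9. Path 1, drawn as `C[N-:9][N+:8]#[C:6]C(F)(F)F.CCC/[CH:3]=[CH:2]/C>>CCC[C@@H:3]1[N:9](C)[N:8]=[C:6](C(F)(F)F)[C@H:2]1C`, forms C6-C2 and N9-C3 and gives `CCC[C@H]1[C@H](C)C(C(F)(F)F)=NN1C`, with the two pairings swapped. A drawing of the products leaves three things open. How far have the new bonds come at each transition state? How high is each barrier? And is there anything at the transition state that tells the two paths apart?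

Take the bonds. Progress along a bond needs a measure, and here by bond order is meant the Wiberg bond order in the IAO basis, at B3LYP-D3(BJ)/def2-SVP. On path 2, C6-C3 has made 26% of its change in bond order at the transition state of path 2, and N9-C2 has made 15% of its change in bond order. On path 1, with the other pairing of atoms, C6-C2 has made 26% of its change in bond order at the transition state of path 1, and N9-C3 has made 16% of its change in bond order.

A share of bond order is one thing and an energy is another, and the sceptic wants the energy as well. For the heights that come now, the level is ωB97M-V/def2-TZVP//B3LYP-D3(BJ)/def2-SVP in the gas phase, the energies are given in electronic energy and a barrier is counted from the separated molecules, unless something else is named. Set side by side in the calculation, the barrier in electronic energy above the separated molecules at ωB97M-V/def2-TZVP//B3LYP-D3(BJ)/def2-SVP in the gas phase on path 2, 6.7 kcal/mol, and that on path 1, 7.0 kcal/mol, are about the same. How wide is the gap between these two barriers, exactly? The barrier in electronic energy above the separated molecules at ωB97M-V/def2-TZVP//B3LYP-D3(BJ)/def2-SVP in the gas phase of path 1 and that of path 2 lie 0.3 kcal/mol apart, which counts as about the same. Can either path be named on that gap? Path 2 and path 1 lie too close to name a winner.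

The search then moves to the saddle points themselves. Do they stand near the start of the reaction or near its end? The transition state is early in both paths. And what of the two forming bonds, with each path taken as a whole? The two paths are about the same in the mean share of their change in bond order that the two forming bonds have made and the synchronicity, all at the transition state.

The products are still to be asked about, as two different rings with their substituents on different atoms. What does the calculation give for the energy released in reaching each of them? The reaction energy in electronic energy between the separate, relaxed molecules of the two sides at ωB97M-V/def2-TZVP//B3LYP-D3(BJ)/def2-SVP in the gas phase on path 2, -75.3 kcal/mol, and that on path 1, -75.3 kcal/mol, are about the same.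

One check remains for a reader who distrusts a single set of energies. The saddle points can also be read at the level that produced their geometries. There, the barrier in electronic energy above the separated molecules at B3LYP-D3(BJ)/def2-SVP in the gas phase on path 2, 1.8 kcal/mol, and that on path 1, 2.0 kcal/mol, are about the same.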